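Question: for the addition of `[NH:5]=O` across the carbonyl group of `CC(C)(C)[CH:7]=[O:8]` to give `CC(C)(C)CON=O`, state which bonds change and how high the barrier is at each of the levels applied to the optimised structures.

Answer. Two bonds have to be made, C7-H5 and O8-N5. The bond that breaks is N5-H5. The labelled equation is `CC(C)(C)[CH:7]=[O:8].O=[NH:5]>>CC(C)(C)[CH2:7][O:8][N:5]=O`. In the aldehyde, C7 carries the tert-butyl group and one hydrogen and is doubly bonded to O8. In the small partner, N5 carries H5 and is doubly bonded to its own oxygen. In the product, O8 links C7 to N5, and the C7-O8 bond drops to a single bond. The second oxygen stays doubly bonded to N5 on both sides of the equation and takes no part.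

The four reacting atoms are C7, O8, N5 and H5. Each of them is joined to two of the others either by a bond being made or by a bond being given up, so at the saddle point they form a ring of four atoms.

What remains open is a matter of energy. How high does this saddle point lie above the two free molecules? And how does the number differ when other levels are applied to the same optimised structures? A convention is needed here: the level is B3LYP-D3(BJ)/def2-SVP in the gas phase and the energies are given in electronic energy, unless something else is named; a barrier is counted from the separated molecules.

At the level of the geometry, the calculation gives a barrier of 23.7 kcal/mol in electronic energy above the separated molecules at B3LYP-D3(BJ)/def2-SVP in the gas phase.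

The next level has the same basis set, and the single points yield a barrier of 27.2 kcal/mol in electronic energy above the separated molecules at B3LYP/def2-SVP//B3LYP-D3(BJ)/def2-SVP in the gas phase. As for the shift, set against B3LYP-D3(BJ)/def2-SVP, B3LYP/def2-SVP//B3LYP-D3(BJ)/def2-SVP raises the barrier, counted from the separated molecules, by 3.5 kcal/mol, both in electronic energy in the gas phase.

Two levels with the other basis set come next. For one of them the result is a barrier of 34.2 kcal/mol in electronic energy above the separated molecules at M06-2X/def2-TZVP//B3LYP-D3(BJ)/def2-SVP in the gas phase. Set against B3LYP-D3(BJ)/def2-SVP, M06-2X/def2-TZVP//B3LYP-D3(BJ)/def2-SVP raises the barrier, counted from the separated molecules, by 10.5 kcal/mol, both in electronic energy in the gas phase.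

For the remaining level the computed value is a barrier of 32.8 kcal/mol in electronic energy above the separated molecules at ωB97M-V/def2-TZVP//B3LYP-D3(BJ)/def2-SVP in the gas phase. Set against B3LYP-D3(BJ)/def2-SVP, ωB97M-V/def2-TZVP//B3LYP-D3(BJ)/def2-SVP raises the barrier, counted from the separated molecules, by 9.1 kcal/mol, both in electronic energy in the gas phase.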